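`CC(=O)Oc1cccc([C:2]#[N+:6][S-:8])c1.N#C[C:3]#[C:4]C#N`

Question: how do the two molecules below join into a ring, where on their path does the transition state lie, and how high is the barrier?

Answer: start with the nitrile sulfide. Its carbon, C2, is bonded to a benzene ring, and that ring carries an acetate ester group, attached through oxygen, at the meta position relative to C2. N6 stands next to C2 and bears the formal positive charge; S8 stands at the end of the unit, next to N6, and bears the formal negative charge. The alkyne has two reacting atoms, C3 and C4, joined by a triple bond, and each of them bears a cyano group.

The reaction as drawn is `CC(=O)Oc1cccc([C:2]#[N+:6][S-:8])c1.N#C[C:3]#[C:4]C#N>>CC(=O)Oc1cccc(-[c:2]2[n:6][s:8][c:4](C#N)[c:3]2C#N)c1`.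

As drawn, from left to right, this step is a 1,3-dipolar cycloaddition of a nitrile sulfide to an alkyne.

The right-hand side holds a five-membered ring with one nitrogen atom, one sulfur atom and three carbon atoms, and both cyano groups stay in place on it. Reading the labels round that ring gives the sequence C2, N6, S8, C4, C3. Two bonds form, C2-C3 and S8-C4, so the cyano group on C3 ends up next to C2 with its aryl group, and the cyano group on C4 ends up next to S8. C2-N6 and C3-C4 are drawn as triple bonds on the left and as ring bonds on the right.

The drawing leaves the energies and the course of the two new bonds open. For these, the level is B3LYP-D3(BJ)/def2-SVP in the gas phase and the energies are given in electronic energy, unless something else is named; a barrier is counted from the complex of the two partners. Also, bond orders are Wiberg bond orders in the IAO basis and charges are IAO charges.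

The atom pairs to watch are C2 with C3 and S8 with C4. 24% into the stretch of the path in which the bonds change, the electronic energy at B3LYP-D3(BJ)/def2-SVP in the gas phase stands at 8.6 kcal/mol above the complex of the two partners; C2-C3 is 2.57 Å long (bond order 0.12), S8-C4 is 2.57 Å long (0.23).

Where on the path does the transition state lie? The transition state comes at 33% of the stretch of the path in which the bonds change. Judged by how far the bond changes have come, the transition state is early.

How high is the barrier? The calculation gives a barrier of 9.2 kcal/mol in electronic energy above the complex of the two partners at B3LYP-D3(BJ)/def2-SVP in the gas phase. Beside it stands a barrier of 8.5 kcal/mol in electronic energy above the complex of the two partners at ωB97M-V/def2-TZVP//B3LYP-D3(BJ)/def2-SVP in the gas phase.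

Do C2-C3 and S8-C4 change together, or one after the other? Along the path S8-C4 and C2-C3 change together. S8-C4 is half changed at 55% of the stretch of the path in which the bonds change, and C2-C3 is half changed at 60% of that stretch. The path runs in one stage.

Back to C2 with C3 and S8 with C4. 74% into the stretch of the path in which the bonds change, the electronic energy at B3LYP-D3(BJ)/def2-SVP in the gas phase stands at 20.4 kcal/mol below the complex of the two partners; C2-C3 is 1.81 Å long (bond order 0.83), S8-C4 is 2.10 Å long (0.83). At 74% of that stretch the path is not yet at its end: the energy there lies 48.4 kcal/mol above the minimum at the product end of the path. For the step, the calculation finds a reaction energy of -68.8 kcal/mol in electronic energy between the minima at the two ends of the path at B3LYP-D3(BJ)/def2-SVP in the gas phase. On the same geometries the more reliable ωB97M-V/def2-TZVP gives this step a reaction energy of -84.0 kcal/mol.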